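A: Start with the bookkeeping. In `C[CH:5]([OH:6])[NH:1][CH:4]=O` two bonds break and one forms. N1-C4 breaks, C5-O6 breaks, and C4-O6 forms. The hydroxyl group leaves C5 and arrives on the formyl carbon C4.

B: And the fragments?

A: N1 and C5 stay joined and C5-N1 rises to a double bond, which gives the imine `[H]/N=C\C`. C4 keeps its carbonyl oxygen, takes on O6 and becomes `O=CO`.

B: Which atoms take part at the saddle point?

A: N1, C4, O6 and C5. At the saddle point the reacting atoms form a ring of four atoms. O6 keeps its own hydrogen throughout, as the drawn structures show.

B: Then the questions. How high is the climb through that ring, and where do the products end up against the reactant? And how much does either number move when the functional and basis set change?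

A: A convention before any number: unless something else is named, an energy here is an electronic energy at B3LYP-D3(BJ)/def2-SVP in the gas phase, and a barrier is counted from the minimum at the reactant end of the path. The saddle point and the minima on both sides were optimised at that level, and every other level is a single point on those structures.

B: Go on with the geometry's own level.

A: There the calculation gives a barrier of 59.8 kcal/mol in electronic energy above the minimum at the reactant end of the path at B3LYP-D3(BJ)/def2-SVP in the gas phase. For the other end of the path it gives a reaction energy of 15.0 kcal/mol in electronic energy between the minima at the two ends of the path at B3LYP-D3(BJ)/def2-SVP in the gas phase.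

B: Next functional, with its triple-zeta basis set.

A: The calculation gives a barrier of 63.3 kcal/mol in electronic energy above the minimum at the reactant end of the path at M06-2X/def2-TZVP//B3LYP-D3(BJ)/def2-SVP in the gas phase. Against the starting level, going from B3LYP-D3(BJ)/def2-SVP to M06-2X/def2-TZVP//B3LYP-D3(BJ)/def2-SVP, in electronic energy in the gas phase, raises the barrier, counted from the minimum at the reactant end of the path, by 3.5 kcal/mol. The products come with a reaction energy of 14.9 kcal/mol in electronic energy between the minima at the two ends of the path at M06-2X/def2-TZVP//B3LYP-D3(BJ)/def2-SVP in the gas phase.

B: And the third functional, same basis set as the second?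

A: For the climb the calculation gives a barrier of 60.1 kcal/mol in electronic energy above the minimum at the reactant end of the path at ωB97M-V/def2-TZVP//B3LYP-D3(BJ)/def2-SVP in the gas phase. The products come with a reaction energy of 13.9 kcal/mol in electronic energy between the minima at the two ends of the path at ωB97M-V/def2-TZVP//B3LYP-D3(BJ)/def2-SVP in the gas phase.

B: What is the shift of the barrier against the geometry's own level?

A: By the calculation, going from B3LYP-D3(BJ)/def2-SVP to ωB97M-V/def2-TZVP//B3LYP-D3(BJ)/def2-SVP, in electronic energy in the gas phase, moves the barrier, counted from the minimum at the reactant end of the path, by 0.3 kcal/mol, which counts as about the same.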